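`C[N-:8][N+:4]#[C:2]c1ccc(F)cc1.Cl[C:6]#[CH:1]`

Start with the ring of five reacting atoms at the saddle point, N8, N4, C2, C1 and C6, and find each of them for yourself in the reaction as drawn: `C[N-:8][N+:4]#[C:2]c1ccc(F)cc1.Cl[C:6]#[CH:1]>>C[n:8]1[n:4][c:2](-c2ccc(F)cc2)[cH:1][c:6]1Cl`. The step drawn here, read from left to right, is a 1,3-dipolar cycloaddition of a nitrile imine to an alkyne.

Now take the two molecules one at a time. On the left you have the nitrile imine, `C[N-:8][N+:4]#[C:2]c1ccc(F)cc1`. What does it carry at its reacting atoms? Read along its chain of three. N8 has a formal negative charge, N4 has a formal positive charge, and a triple bond joins N4 to C2 as drawn. N8 bears a methyl group. C2 bears a phenyl ring, and that ring has a fluorine atom on the carbon opposite the one attached to C2. The other molecule is the alkyne, `Cl[C:6]#[CH:1]`. A triple bond joins its two carbons, C6 bears a chlorine atom, and C1 bears a hydrogen atom.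

Which new bonds do you have to make? Two bonds form: C2-C1 at one end of the chain and N8-C6 at the other. Which groups flank them? At C2-C1 you have the fluorinated phenyl ring on one carbon and hydrogen on the other. At N8-C6 you have the methyl group on the nitrogen and chlorine on the carbon. Does any bond break? None does. And what becomes of the two triple bonds? C2-N4 and C1-C6 are triple as drawn on the left, and on the right each of them is a bond of the new ring. N4-N8 joins the same two atoms on both sides.

Now look at the product, `C[n:8]1[n:4][c:2](-c2ccc(F)cc2)[cH:1][c:6]1Cl`. It is a pyrazole, and you can walk around its ring: N8, N4, C2, C1, C6, and back to N8. The methyl group stays on N8, next to C6, which keeps the chlorine. The fluorinated phenyl ring stays on C2, between N4 and C1, and C1 keeps its hydrogen. The formal charges of the left-hand side are gone from the product as drawn.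

Counted from the complex of the two partners, the energies are electronic, at B3LYP-D3(BJ)/def2-SVP in the gas phase; how far a bond has come is measured by the share made of its change in Wiberg bond order from end to end of the path. The barrier comes to 7.4 kcal/mol, the reaction energy to -114.1 kcal/mol. The saddle point in numbers: C2-C1 2.42 Å (bond order 0.19) and N8-C6 2.42 Å (bond order 0.17). 14%: so far, on the mean, the two forming bonds have come at the saddle point; over 149 steps of the class, computed alike, the median is 15%, and the middle eight tenths run from 13% to 17%: this step lies at the lower edge of that span, within a point of its end. Of these steps the half with a reaction energy of -107.9 kcal/mol or under has its saddle points at a median of 14%, the other half at 16%: 2 points apart, the more downhill half the less far along, but step by step the tie is weak (a correlation of +0.44 between reaction energy and progress; under +0.50): in this class the two halves do not part clearly; this step is of the more downhill half. Beside two other classes computed alike, from the most downhill on, each with its median reaction energy and the median of how far the bonds have come at its saddle points: this step's own class, 149 steps: -107.9 kcal/mol, 15%; 342 steps of the kind a [2+2] cycloaddition of a ketene with a carbonyl compound to a beta-lactone: -30.7 kcal/mol, 34%; 152 steps of the kind a [1,5]-sigmatropic shift of a silyl group around a cyclopentadiene ring: +1.4 kcal/mol, 51%. On a next step of this step's class allow for 2 points to either side of the class's median: eight of ten or more of its steps lie within that.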